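`F[C:5]([CH:7]=[CH2:8])=[CH2:6].C[C:3]#[C:2]C#N>>C[C:3]1=[C:2](C#N)[CH2:8][CH:7]=[C:5](F)[CH2:6]1`

`CC[C:5]([CH:7]=[CH2:8])=[CH2:6].C[C:3]#[C:2]C#N>>CC[C:5]1=[CH:7][CH2:8][C:2](C#N)=[C:3](C)[CH2:6]1`

As drawn, from left to right, either reaction is a Diels-Alder reaction with an alkyne as the dienophile.

Both the fluoro member and the ethyl member start from the same alkyne, a short chain with the triple bond between C2 and C3, a methyl group on C3 and a cyano group on C2. Both also use a diene with the same four-carbon backbone: C6 is a methylene end double-bonded to C5, C8 is a methylene end double-bonded to C7, and a single bond joins C5 to C7. Two bonds form, C8-C2 and C6-C3, and these tie the ends of the diene to the two alkyne carbons. No bond breaks as drawn. The triple bond C2-C3 drops to a double bond, C8-C7 and C5-C6 each drop to a single bond, and C7-C5 rises to a double bond. The one group that changes sits on C5: a fluorine atom in the fluoro member, an ethyl group in the ethyl member. C5 takes on no new bond to another atom itself, but it stands right next to C6, which does. Each product is a cyclohexadiene, a six-membered carbon ring with methylene groups at C6 and C8, and the methyl, cyano and varied groups remain on their original atoms.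

Both media use one set of geometries, optimised in the gas phase; gaps of 1.0 kcal/mol or less are left uncalled; a barrier means, for both members, the height above the separated molecules; the numbers compared are electronic energies at B3LYP-D3(BJ)/def2-SVP.

The fluoro member's barrier stands at 18.5 kcal/mol and the ethyl member's at 16.5 kcal/mol in the gas phase: the ethyl member has the lower barrier, by 2.0 kcal/mol.

The barriers in a conductor-like polarizable continuum model of acetonitrile are 18.1 kcal/mol for the fluoro member and 16.0 kcal/mol for the ethyl member; between the two lies a gap of 2.1 kcal/mol, the ethyl member being the lower.

The fluoro member's barrier moves by -0.4 kcal/mol from the gas phase to the conductor-like model of acetonitrile, the ethyl member's by -0.5 kcal/mol; the ethyl member's barrier less the fluoro member's makes a gap of -2.0 kcal/mol before the change and of -2.1 kcal/mol after, a move of 0.1 kcal/mol.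

Taking the counted pairs of the class together, 195 pairs of 214 reactions, 0.7 kcal/mol is the median size of a barrier's move and 0.5 kcal/mol that of a gap's; eight of ten gaps move by 0.9 kcal/mol or less; of the 122 pairs with a called gap in the gas phase the order is the same in the conductor-like model of acetonitrile for 108, the other way round for none and too close to call for 14; the class's count takes in this pair too.

Where a further pair of the class comes in, carry the gap over from the gas phase to the conductor-like model of acetonitrile unchanged and allow 0.9 kcal/mol, which covers eight cases of ten; a barrier by itself moves by 0.7 kcal/mol in the median, more than a gap (0.5 kcal/mol) but less than twice as far; how true the continuum model is lies outside these numbers.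

Worked on this pair: a move of 0.1 kcal/mol, within the allowance of 0.9 kcal/mol; the pair's order holds: the ethyl member has the lower barrier in the gas phase and in the conductor-like model of acetonitrile.

How often such an estimate holds was counted on some computed cases of the class; for further cases it may hold less often.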